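The bonds to make and break stand in `CC(=O)O[C@@H:7](C)[C:9](=O)[CH:3]=[N+:2]=[N-:1]>>CC(=O)O[C@@H:7](C)[CH:3]=[C:9]=O.[N:2]#[N:1]`: C7-C3 forms, while C7-C9 and C3-N2 break. As drawn, from left to right, this step is a Wolff rearrangement.

The reactant is one molecule, a ketone that carries a diazo group on one side. C3 bears one hydrogen, is bonded to the carbonyl carbon C9, and is double-bonded to N2. N2 is in turn double-bonded to the terminal N1. As drawn, N2 carries a formal positive charge and N1 a formal negative one. C9 holds its carbonyl oxygen and has C7 and C3 as its carbon neighbours. C7 is a stereocentre with four different substituents: a hydrogen, a methyl group, C9, and the oxygen of an acetate ester. No bond within the ester group or the methyl group changes, and the hydrogen stays on C3. Beside the bonds that form and break, C9-C3 rises to a double bond and N2-N1 rises to a triple bond. The products are two neutral molecules: dinitrogen, made up of N2 and N1, and a ketene in which C3 now bears C7 and its hydrogen, and C9 has C3 and its oxygen as its two neighbours. The stereocentre at C7 is drawn with C3 in the place that C9 held.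

On geometries from B3LYP-D3(BJ)/def2-SVP throughout: electronic energies in the gas phase, with barriers from the reactant at its lowest located minimum. -9.7 kcal/mol: by so much this step's barrier moves from B3LYP-D3(BJ)/def2-SVP, 49.4 kcal/mol, to ωB97M-V/def2-TZVP, 39.7 kcal/mol. The class's own record, 97 steps computed alike: a median move of -10.2 kcal/mol, eight of ten from -11.1 kcal/mol to -8.2 kcal/mol: this step lies inside that span. Add the class's median to a barrier at B3LYP-D3(BJ)/def2-SVP: in eight of ten or more of these steps the sum lay within 2.0 kcal/mol of the barrier at ωB97M-V/def2-TZVP; on a next step of the class allow for as much. Tried on this step: 39.2 kcal/mol expected, 39.7 kcal/mol found at ωB97M-V/def2-TZVP: off by 0.5 kcal/mol, inside the allowance.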